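`C/[N:9]=[C:4](N)\[CH:3]=[CH:7]/C`

Four atoms carry every change in this step: N9, C4, C3 and C7, which form a ring of four atoms at the saddle point. They are easy to find in the open-chain reactant `C/[N:9]=[C:4](N)\[CH:3]=[CH:7]/C`. N9 bears a methyl group and is drawn with a double bond to C4. C4 also holds the amino group and is linked by a single bond to C3. C3 is drawn with a double bond to C7, and C7 ends in a methyl group.

What has to happen on the way to `C[N:9]1[CH:7](C)[CH:3]=[C:4]1N`? The two ends of the chain meet, and C7-N9 forms. Within the chain, C3-C7 drops to a single bond, C4-C3 rises to a double bond, and C4-N9 drops to a single bond. The product as drawn is a four-membered ring with the amino group still on C4.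

Where do the structures come from? The saddle point and the minima on both sides of it were optimised at B3LYP-D3(BJ)/def2-SVP in the gas phase. The other levels are single points on those structures. For the energies one convention applies: the level is B3LYP-D3(BJ)/def2-SVP in the gas phase and the energies are given in electronic energy, unless something else is named; a barrier is counted from the minimum at the reactant end of the path.

How does the barrier of this one saddle point differ once the dispersion term is left out of the energy? The calculation finds that going from B3LYP-D3(BJ)/def2-SVP to B3LYP/def2-SVP//B3LYP-D3(BJ)/def2-SVP, in electronic energy in the gas phase, moves the barrier, counted from the minimum at the reactant end of the path, by 0.1 kcal/mol, which counts as about the same.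

What does the remaining level do to the barrier? Here going from B3LYP-D3(BJ)/def2-SVP to M06-2X/def2-TZVP//B3LYP-D3(BJ)/def2-SVP, in electronic energy in the gas phase, raises the barrier, counted from the minimum at the reactant end of the path, by 4.6 kcal/mol.

How high, then, is the barrier itself at each of the three levels? In the same order of levels, keeping the structures of the saddle point and of the minima on both sides as B3LYP-D3(BJ)/def2-SVP gave them, the barrier in electronic energy above the minimum at the reactant end of the path in the gas phase is 60.5 kcal/mol at B3LYP-D3(BJ)/def2-SVP, 60.6 kcal/mol at B3LYP/def2-SVP and 65.1 kcal/mol at M06-2X/def2-TZVP.

What separates the two minima in energy? The geometry's own level yields a 19.1 kcal/mol reaction energy in electronic energy between the minima at the two ends of the path at B3LYP-D3(BJ)/def2-SVP in the gas phase. Next stands an 18.3 kcal/mol reaction energy in electronic energy between the minima at the two ends of the path at B3LYP/def2-SVP//B3LYP-D3(BJ)/def2-SVP in the gas phase. The remaining single points come out with an 18.4 kcal/mol reaction energy in electronic energy between the minima at the two ends of the path at M06-2X/def2-TZVP//B3LYP-D3(BJ)/def2-SVP in the gas phase.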